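Two new bonds have to be made between the azide `Fc1cccc([N:4]=[N+:3]=[N-:6])c1` and the alkene `C[C:1](C)=[CH:8]OC(F)(F)F`, each joining an end nitrogen of the azide, N4 or N6, to an alkene carbon, C1 or C8. No bond breaks outright in the drawing: C1-C8 drops to a single bond, and N4-N3 drops to a single bond. N4 carries the fluorophenyl ring, and N6 is the terminal nitrogen. C1 carries the two methyl groups, and C8 carries a hydrogen and the trifluoromethoxy group. Each end of the azide can reach either alkene carbon, and two pairings are open.

One pairing is `Fc1cccc([N:4]=[N+:3]=[N-:6])c1.C[C:1](C)=[CH:8]OC(F)(F)F>>C[C:1]1(C)[N:6]=[N:3][N:4](c2cccc(F)c2)[C@@H:8]1OC(F)(F)F`, the methyl-bearing carbon at terminal nitrogen path: N6-C1 and N4-C8 form, and C8, with its trifluoromethoxy group, ends up bonded to the aryl nitrogen. The other is `Fc1cccc([N:4]=[N+:3]=[N-:6])c1.C[C:1](C)=[CH:8]OC(F)(F)F>>C[C:1]1(C)[N:4](c2cccc(F)c2)[N:3]=[N:6][C@@H:8]1OC(F)(F)F`, the methyl-bearing carbon at substituted nitrogen path: N4-C1 and N6-C8 form, and C1, with its two methyl groups, ends up bonded to N4. Both products hold a five-membered ring of three nitrogens and two carbons, with N3 doubly bonded to N6 and singly bonded to N4; they differ in which carbon stands next to which nitrogen.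

What is open can be put as questions. How far has each new bond come at the transition state? How high is each barrier? And what in the calculation sets the two transition states apart?

The reacting atoms form a ring of five atoms at the transition state on each path. By bond order is meant the Wiberg bond order in the IAO basis, by charge the IAO charge, at B3LYP-D3(BJ)/def2-SVP. Start with the pairing of N6 with C1. N4-C8 has covered 30% of the way to its product bond order at the transition state of the methyl-bearing carbon at terminal nitrogen path, and N6-C1 has covered 38% of the way to its product bond order. Now the pairing of N6 with C8. N4-C1 has covered 30% of the way to its product bond order at the transition state of the methyl-bearing carbon at substituted nitrogen path, and N6-C8 has covered 39% of the way to its product bond order. Placing both saddle points along their paths, the transition state is early in both paths.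

Next come the heights of the two saddle points. Unless something else is named, an energy here is an electronic energy at ωB97M-V/def2-TZVP on geometries from B3LYP-D3(BJ)/def2-SVP in the gas phase and a barrier is counted from the separated molecules. With that convention in place, the barrier in electronic energy above the separated molecules at ωB97M-V/def2-TZVP//B3LYP-D3(BJ)/def2-SVP in the gas phase on the methyl-bearing carbon at substituted nitrogen path, 22.4 kcal/mol, and that on the methyl-bearing carbon at terminal nitrogen path, 21.8 kcal/mol, are about the same. Put as a gap, the barrier in electronic energy above the separated molecules at ωB97M-V/def2-TZVP//B3LYP-D3(BJ)/def2-SVP in the gas phase of the methyl-bearing carbon at terminal nitrogen path and that of the methyl-bearing carbon at substituted nitrogen path lie 0.6 kcal/mol apart, which counts as about the same. For the verdict between the two pairings, the methyl-bearing carbon at terminal nitrogen path and the methyl-bearing carbon at substituted nitrogen path lie too close to name a winner.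

What can be compared at the two transition states? Begin with the end nitrogens: the two paths are about the same in the charge on N4 and the charge on N6, all at the transition state. The next atoms to ask about are the alkene carbons, which exchange their nitrogen partners between the paths. One path has C8 with a charge of 0.06 e at the transition state of the methyl-bearing carbon at terminal nitrogen path and C1 with a charge of 0.02 e. The other has C1 with a charge of 0.06 e at the transition state of the methyl-bearing carbon at substituted nitrogen path and C8 with a charge of 0.03 e.

Beyond the saddle points stand the two ring products, with their different carbons on N4. For the two sides of the reaction, the reaction energy in electronic energy between the separate, relaxed molecules of the two sides at ωB97M-V/def2-TZVP//B3LYP-D3(BJ)/def2-SVP in the gas phase on the methyl-bearing carbon at substituted nitrogen path, -28.4 kcal/mol, is higher than that on the methyl-bearing carbon at terminal nitrogen path, -34.2 kcal/mol. Finally, the two barriers stand side by side again: the barrier in electronic energy above the separated molecules at B3LYP-D3(BJ)/def2-SVP in the gas phase on the methyl-bearing carbon at substituted nitrogen path, 16.0 kcal/mol, and that on the methyl-bearing carbon at terminal nitrogen path, 15.3 kcal/mol, are about the same.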